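The first thought on seeing `CN(C)C(=O)C1=[CH:7][C@@H:6]2[N:5]=[N:8][C@@:1]1(C)[N:3]=[N:10]2>>CN(C)C(=O)c1[c:1](C)[n:8][n:5][cH:6][cH:7]1.[N:10]#[N:3]` would be that a very stable diatomic should leave and an aromatic ring should stay behind. As drawn, from left to right, this step is a retro-Diels-Alder loss of dinitrogen from the bicyclic adduct of an azine and an alkyne. The reactant `CN(C)C(=O)C1=[CH:7][C@H:6]2[N:10]=[N:3][C@:1]1(C)[N:8]=[N:5]2` is a bicycle with three bridges of two atoms between the bridgehead carbons C1 and C6. One bridge holds N3 and N10, joined by a double bond. A second holds N5 and N8, also joined by a double bond. The third holds C7 and the ring carbon that bears the dimethylamide group, again with a double bond between them. Each bridgehead is bonded to one atom of each bridge: C1 to N3, N8 and the amide-bearing carbon, and C6 to N10, N5 and C7. C1 also carries a methyl group, and C6 carries hydrogen. Two bonds break as drawn, C1-N3 and N10-C6, and N3 and N10 depart as `N#N`. What stays behind is the six-membered ring of `C[c:1]1[n:8][n:5][cH:6][cH:7]c1C(=O)N(C)C`, whose ring atoms are C1, N8, N5, C6, C7 and the amide-bearing carbon.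

The forecaster reasoned that the driving force would be enormous. The forecaster pictured the two azo linkages pushing electron density into antibonding regions of the bridge bonds. The forecaster concluded that this driving force should set the height of the barrier. The transition state should sit early on the path. Both breaking bonds should be stretched beyond their normal single-bond lengths at that point. The two ends of the bridge were expected to differ. C1 was expected to be the weaker end, as a quaternary bridgehead next to the carbon with the dimethylamide group. Its bond to N3 should be the more weakened by substitution and should be the longer of the two. The bond from N10 to the hydrogen-bearing bridgehead was expected to be a little shorter.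

How much energy does the whole step release, and how high is the climb? Energies are given in electronic energy at ωB97M-V/def2-TZVP//B3LYP-D3(BJ)/def2-SVP in the gas phase, unless something else is named, and a barrier is counted from the reactant at its lowest located minimum. Across the whole step the calculation gives a reaction energy of -60.9 kcal/mol in electronic energy between the separate, relaxed molecules of the two sides at ωB97M-V/def2-TZVP//B3LYP-D3(BJ)/def2-SVP in the gas phase. The climb comes out as a barrier of 2.2 kcal/mol in electronic energy above the reactant at its lowest located minimum at ωB97M-V/def2-TZVP//B3LYP-D3(BJ)/def2-SVP in the gas phase. The blind forecast of 9.0 kcal/mol for the barrier in electronic energy above the reactant at its lowest located minimum at ωB97M-V/def2-TZVP//B3LYP-D3(BJ)/def2-SVP in the gas phase came out 6.8 kcal/mol too high.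

How far do the two breaking bonds stretch? At the methyl-bearing bridgehead the path goes from a C1-N3 distance of 1.53 Å at the reactant end of the path to a C1-N3 distance of 1.69 Å at the transition state. The forecast of 2.05 Å for C1-N3 came out 0.36 Å too long. At the hydrogen-bearing bridgehead the path goes from an N10-C6 distance of 1.52 Å at the reactant end of the path to an N10-C6 distance of 1.68 Å at the transition state. The forecast of 1.95 Å for N10-C6 came out 0.27 Å too long. C1-N3 at the transition state, 1.69 Å, and N10-C6, 1.68 Å, are about the same.

For the electronic side of the change, by bond order is meant the Wiberg bond order in the IAO basis, by charge the IAO charge, at B3LYP-D3(BJ)/def2-SVP. Between the two departing nitrogens stands an N3-N10 bond order of 2.20 at the transition state, and the other nitrogen bridge has an N5-N8 bond order of 1.84. In the ring that stays, the bonds at the bridgeheads show a C1-N8 bond order of 1.02, a C6-N5 bond order of 1.03 and a C6-C7 bond order of 1.10.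

What happens to the charges on the four atoms of the breaking bonds? The departing N3 goes from a charge of -0.09 e on N3 at the reactant end of the path to a charge of -0.06 e on N3 at the transition state. Its partner N10 goes from a charge of -0.09 e on N10 at the reactant end of the path to a charge of -0.05 e on N10 at the transition state. The bridgehead C1 shows a charge of 0.15 e on C1 at the reactant end of the path and a charge of 0.15 e on C1 at the transition state. The bridgehead C6 shows a charge of -0.01 e on C6 at the reactant end of the path and a charge of -0.01 e on C6 at the transition state.

How far along the path do the breaking bonds stand? The two bonds carry a C1-N3 bond order of 0.69 and an N10-C6 bond order of 0.71. Along the path N10-C6 and C1-N3 change together, and the path runs in one stage. The two breaking bonds have made 23% of their change in bond order on average at the transition state. The blind forecast that the transition state would be early holds: this is an early transition state.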